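In the labelled reactant `C[C@@:5]1([CH:3]=O)[CH:4]=[CH:8][CH:7]=[C:1]1c1ccoc1`, a five-membered carbon ring, C5 is the one ring atom with four single bonds: it carries a methyl group and an aldehyde group, whose carbonyl carbon is C3. Its ring neighbour C1 carries a furan ring, joined through a carbon of that furan, and has a ring double bond to C7. On the other side of C5 stands C4, doubly bonded to C8, and a single bond joins C8 to C7. C4, C7 and C8 each carry one hydrogen. The whole step reads `C[C@@:5]1([CH:3]=O)[CH:4]=[CH:8][CH:7]=[C:1]1c1ccoc1>>C[C:5]1=[CH:4][CH:8]=[CH:7][C@:1]1(c1ccoc1)[CH:3]=O`. The step drawn here, read from left to right, is a [1,5]-sigmatropic shift of an acyl group around a cyclopentadiene ring.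

The group that changes its place is the aldehyde group. C3-C5 breaks and a new bond C3-C1 forms, and C3 keeps its oxygen and its hydrogen on both sides of the arrow. The ring double bonds shift with it. C1-C7 drops to a single bond, and C8-C4 drops to a single bond. C5-C4 rises to a double bond, and C7-C8 rises to a double bond. The methyl group stays on C5, the furan ring stays on C1, and no bond within the furan ring changes. The reactant is drawn with a defined configuration at C5.

New in the product `C[C:5]1=[CH:4][CH:8]=[CH:7][C@:1]1(c1ccoc1)[CH:3]=O` is a saturated ring carbon at C1, drawn with a defined configuration and bearing both the furan ring and the aldehyde group, while C5 bears the methyl group and a ring double bond to C4.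

The geometries come from B3LYP-D3(BJ)/def2-SVP; the barriers, electronic energies in the gas phase, count from the reactant at its lowest located minimum. 17.1 kcal/mol at B3LYP-D3(BJ)/def2-SVP, 16.8 kcal/mol at ωB97M-V/def2-TZVP: this step's barrier moves by -0.3 kcal/mol between the two. Of its class 136 steps are computed alike: for them that move has a median of +2.2 kcal/mol, and eight of ten lie between 0.0 kcal/mol and +3.3 kcal/mol: this step lies under the lower end of that span. A next step of this class computed alike: its barrier at B3LYP-D3(BJ)/def2-SVP plus the class's median, give or take 2.2 kcal/mol, is what to expect at ωB97M-V/def2-TZVP: it held in eight of ten or more of these steps. On this step itself 17.1 kcal/mol with the median added gives 19.3 kcal/mol, 2.5 kcal/mol from the 16.8 kcal/mol at ωB97M-V/def2-TZVP: outside that allowance; without the median added the miss is 0.3 kcal/mol; this step is one of the 136 steps counted.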